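The question is which bonds change in this step, and how the shift of its barrier stands within its class. In `CC(C)(C)[S@@:6](=[O:1])[S:7][CH2:5]c1ccc(Cl)cc1>>CC(C)(C)[S:6][OH:1].Clc1ccc([CH:5]=[S:7])cc1`, the carbon joined to S6 bears three methyl groups, and C5 bears a para-chlorophenyl group. As drawn, from left to right, this step is a syn elimination of a thiosulfinate over five centres, giving a thiocarbonyl compound and a sulfenic acid. The reactant `CC(C)(C)[S@@:6](=[O:1])[S:7][CH2:5]c1ccc(Cl)cc1` has three partners on S6: that carbon, O1 as a doubly bonded oxygen, and S7. It is drawn with a defined configuration at S6. S7 links S6 to C5, a carbon bearing two hydrogens, of which H5 is the one that reacts. H5 passes from C5 to O1. The H5-O1 bond forms, the H5-C5 bond breaks, and the S7-S6 bond breaks. C5-S7 rises to a double bond, and S6-O1 drops to a single bond. At the saddle point, S6, O1, H5, C5 and S7 form a ring of five atoms. One molecule gives two. The fragment holding S6 is `CC(C)(C)[S:6][OH:1]`, in which S6 is joined to O1 and O1 carries the former H5. S6 has two neighbours there, and no configuration is drawn at it. The fragment holding S7 is `[S:7]=[CH:5]c1ccc(Cl)cc1`, in which C5 carries the para-chlorophenyl group and one hydrogen. Each barrier stands above the reactant at its lowest located minimum; no structure was relaxed in a solvent model: each such model acts on the gas-phase geometries as they are; one level serves throughout, B3LYP-D3(BJ)/def2-SVP, and the energies are electronic. The barrier of this step is 15.4 kcal/mol in a conductor-like polarizable continuum model of acetonitrile, 15.0 kcal/mol in the SMD (solvation model based on density) continuum model of acetonitrile, a shift of -0.4 kcal/mol with the change of model. Among the steps counted for the class, 96 in all, this change of model moves the barrier by -0.5 kcal/mol in the median; -0.7 kcal/mol to -0.3 kcal/mol covers eight of ten steps; this step, itself counted, lies within that span. Should a further step of the class come up, take 0.5 kcal/mol off its barrier in the conductor-like model of acetonitrile to estimate the one in the SMD model of acetonitrile; the margin that goes with the estimate is 0.2 kcal/mol (so far does the span reach from its median); no error of a continuum model is in that margin, only the spread of the shift. On the present step 15.4 kcal/mol less 0.5 kcal/mol comes out at 14.9 kcal/mol, and the calculation in the SMD model of acetonitrile has 15.0 kcal/mol, so that 0.1 kcal/mol lies between the two, inside the margin; the barrier in the conductor-like model of acetonitrile, left as it is, lies 0.4 kcal/mol from the value computed in the SMD model of acetonitrile. Oxidised sulfur needs a larger basis than def2-SVP. On the same geometries the more reliable ωB97M-V/def2-TZVP puts this step's gas-phase barrier 9.8 kcal/mol higher than B3LYP-D3(BJ)/def2-SVP does.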